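The forecaster could see the structures, the bonds that change, the level and the medium. It could see no number of the calculation.

The reaction as drawn is `Clc1ccc([N:6]=[N+:3]=[N-:5])cc1.Br[C:1]#[CH:2]>>Clc1ccc(-[n:6]2[n:3][n:5][c:1](Br)[cH:2]2)cc1`.

As drawn, from left to right, this step is a 1,3-dipolar cycloaddition of an azide to an alkyne.

Partner A is `[N-:5]=[N+:3]=[N:6]c1ccc(Cl)cc1`, which bears N3, N5 and N6, and partner B is `[CH:2]#[C:1]Br`, which bears C1 and C2.

N6 carries the chlorophenyl ring, C1 carries the bromine and C2 carries the hydrogen. N6-C2 and N5-C1 form in this step. The product holds a five-membered ring of three nitrogens and two carbons.

How should the two new bonds compare? The forecaster mistook N5 for the more nucleophilic end, which in an azide is the substituted nitrogen, here N6. The forecaster reasoned that the bromine made C1 the more electrophilic alkyne carbon. The forecaster concluded that N5-C1 should run ahead of N6-C2, a bond between the substituted, supposedly less nucleophilic nitrogen and the unactivated terminal carbon. N6-C2 was expected to stay the longer of the two at the transition state.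

How high should the climb be? The forecaster argued that the azide would have to bend and lose its allenic conjugation while the alkyne distorted. The forecaster expected the orbital gap between the conjugated aryl azide and the small alkyne to add to the cost, and it expected only mild help from the bromine.

How should the saddle point look? The forecaster pictured forming bonds still long, a ring still open and an alkyne still close to linear. The forecaster concluded from its barrier estimate that the transition state would be central.

Now the computed structures, and with them the lengths of the forming bonds. The optimised saddle point has N6-C2 at 2.19 Å at the transition state. The forecast of 2.35 Å for N6-C2 came out 0.16 Å too long. The other new bond comes in with N5-C1 at 2.20 Å. The forecast of 2.15 Å for N5-C1 came out 0.05 Å too short, which counts as a hit. The closed ring has N6-C2 at 1.36 Å at the product end of the path and N5-C1 at 1.36 Å.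

How high is the barrier? What follows is electronic energy at ωB97M-V/def2-TZVP on geometries from B3LYP-D3(BJ)/def2-SVP in the gas phase, with each barrier counted from the separated molecules, wherever nothing else is named. Level after level on the same structures (the saddle point and the minima on both sides, from B3LYP-D3(BJ)/def2-SVP), the barrier in electronic energy above the separated molecules in the gas phase reads 15.6 kcal/mol at B3LYP-D3(BJ)/def2-SVP, 15.8 kcal/mol at PBE0-D3(BJ)/def2-SVP, 18.1 kcal/mol at PBE0-D3(BJ)/def2-TZVP, 20.0 kcal/mol at ωB97X-D/def2-SVP and 20.8 kcal/mol at ωB97M-V/def2-TZVP. The blind forecast of 24.5 kcal/mol for the barrier in electronic energy above the separated molecules at ωB97M-V/def2-TZVP//B3LYP-D3(BJ)/def2-SVP in the gas phase came out 3.7 kcal/mol too high.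

What does the climb cost each partner? The electronic distortion energy of partner B at B3LYP-D3(BJ)/def2-SVP in the gas phase, 9.3 kcal/mol, is smaller than that of partner A, 17.4 kcal/mol. Against that bill stands an electronic interaction energy of -11.2 kcal/mol between the two distorted partners at the transition state at B3LYP-D3(BJ)/def2-SVP in the gas phase.

What do the frontier orbitals look like? Partner A has the HOMO of partner A at -6.4 eV at B3LYP-D3(BJ)/def2-SVP and the LUMO of partner A at -1.3 eV at B3LYP-D3(BJ)/def2-SVP. Partner B has the HOMO of partner B at -7.4 eV at B3LYP-D3(BJ)/def2-SVP and the LUMO of partner B at 0.0 eV at B3LYP-D3(BJ)/def2-SVP. Across the two partners, the gap from the HOMO of partner B to the LUMO of partner A at B3LYP-D3(BJ)/def2-SVP, 6.1 eV, is smaller than the gap from the HOMO of partner A to the LUMO of partner B at B3LYP-D3(BJ)/def2-SVP, 6.4 eV.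

Does a continuum medium move the barrier? At B3LYP-D3(BJ)/def2-SVP, in electronic energy, the SMD (solvation model based on density) continuum model of acetonitrile in place of the gas phase moves the barrier, counted from the separated molecules, by 0.7 kcal/mol: the two values count as about the same. For the other medium, at B3LYP-D3(BJ)/def2-SVP, in electronic energy, the SMD (solvation model based on density) continuum model of toluene in place of the gas phase moves the barrier, counted from the separated molecules, by 1.0 kcal/mol: the two values count as about the same.

What does the step release once the ring stands? The calculation assigns it a -75.1 kcal/mol reaction energy at ωB97M-V/def2-TZVP//B3LYP-D3(BJ)/def2-SVP in the gas phase, in electronic energy, between the separate, relaxed molecules of the two sides.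

How many stages lie between the two sides? The path has a single stage.

That leaves the bonds at the saddle point, and here bond orders are Wiberg bond orders in the IAO basis, at B3LYP-D3(BJ)/def2-SVP. The bond order of N6-C2 at the transition state, 0.27, and that of N5-C1, 0.28, are about the same. Among the bonds already present, the calculation shows a bond order of 2.52 for C2-C1 at the transition state and a bond order of 2.15 for N3-N5. On average the two forming bonds stand at 21% of their change in bond order. The blind forecast that the transition state would be central does not hold: the transition state is early.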